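A: The forecaster reasoned at first sight that only the ring would matter here.

B: Which ring? Show me the step.

A: This one: `COC(=O)O[C:2]1=[CH:1][CH2:3][CH:5]=[C:4](C)[CH2:10]1>>COC(=O)O[c:2]1[cH:1][cH:3][cH:5][c:4](C)[cH:10]1.[H][H]`. As drawn, from left to right, this step is a loss of dihydrogen from a cyclohexa-1,4-diene to an arene.

B: What stands on that ring?

A: The carbonate ester sits on C2 and the methyl group on C4. The forecaster judged both groups to be spectators, and it expected them to act only through mild polarisation of the diene.

B: And the hydrogens that go?

A: C3 and C10 lie across the ring from each other, and each carries two hydrogens. The bonds H3-C3 and C10-H10 break, and H3-H10 forms.

B: Where does that put the barrier?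

A: The forecaster expected it to be essentially that of the unsubstituted ring. It argued that orbital symmetry would constrain the transition state. It reasoned that the two hydrogens would have to approach each other across the ring while the ring flattened, but it was mistaken about the flattening: the diene ring is already nearly flat and must fold into a boat for them to meet.

B: And the bond lengths at that point?

A: The forecaster pictured H3-C3 and C10-H10 stretched to a matching degree. It expected H3-H10 to be contracted from its separation in the diene and still longer than in free hydrogen.

B: What overall look did that lead to?

A: The forecaster reasoned that breaking and forming would each stand near the midpoint. Following its earlier mistaken premise, it thought the ring would be only partly flattened. It concluded that the transition state would be central.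

B: Then to the calculation. How high is the step?

A: Energies are given in electronic energy at ωB97X-D/def2-TZVP//B3LYP-D3(BJ)/def2-SVP in the gas phase and a barrier is counted from the minimum at the reactant end of the path, unless something else is named. The climb comes out as a barrier of 53.9 kcal/mol above the minimum at the reactant end of the path, in electronic energy at ωB97X-D/def2-TZVP//B3LYP-D3(BJ)/def2-SVP in the gas phase. The blind forecast of 43.5 kcal/mol for the barrier in electronic energy above the minimum at the reactant end of the path at ωB97X-D/def2-TZVP//B3LYP-D3(BJ)/def2-SVP in the gas phase turned out 10.4 kcal/mol too low.

B: And the two ends of the path, one against the other?

A: Next comes a reaction energy that comes to 2.3 kcal/mol between the minima at the two ends of the path, in electronic energy at ωB97X-D/def2-TZVP//B3LYP-D3(BJ)/def2-SVP in the gas phase.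

B: What kind of stationary point sits at the top?

A: The optimised structure has a single imaginary frequency of 1471i cm-1. The path has a single stage. Of the stretching of the three forming and breaking bonds in the imaginary mode, H3-H10 makes up 48%.

B: Take the new bond.

A: The saddle point has H3-H10 measuring 1.03 Å at the transition state. The forecast of 1.04 Å for H3-H10 turned out 0.01 Å too long, which counts as a hit. The hydrogen molecule comes out with H3-H10 measuring 0.76 Å at the product end of the path.

B: The bonds to carbon?

A: On C3 the calculation has H3-C3 measuring 1.11 Å at the reactant end of the path and H3-C3 measuring 1.51 Å at the transition state. The forecast of 1.48 Å for H3-C3 turned out 0.03 Å too short, which counts as a hit. On C10 the pair is C10-H10 measuring 1.11 Å at the reactant end of the path and C10-H10 measuring 1.50 Å at the transition state. H3-C3 at the transition state, 1.51 Å, and C10-H10, 1.50 Å, are about the same.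

B: Now the electrons.

A: Charges are IAO charges and bond orders are Wiberg bond orders in the IAO basis, at B3LYP-D3(BJ)/def2-SVP. At the saddle point the bonds that form and break carry a bond order of 0.43 for H3-H10 at the transition state, a bond order of 0.46 for H3-C3 and a bond order of 0.46 for C10-H10. In the ring the calculation has a bond order of 1.19 for C3-C1, a bond order of 1.17 for C2-C10 and a bond order of 1.63 for C1-C2.

B: Charges on the two hydrogens?

A: H3 shows a charge of 0.14 e on H3 at the reactant end of the path and a charge of 0.02 e on H3 at the transition state. H10 shows a charge of 0.14 e on H10 at the reactant end of the path and a charge of 0.03 e on H10 at the transition state.

B: So how far along is each bond?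

A: H3-H10 has covered 43% of the way to its product bond order. H3-C3 has covered 51% of the way to its product bond order, and C10-H10 has covered 50% of the way to its product bond order. H3-C3 and C10-H10 are about equally far along at the transition state, and along the path H3-C3 and C10-H10 change together. The saddle point has a synchronicity of 0.95 at the transition state. On average the three forming and breaking bonds stand at 48% of their change in bond order at the transition state. The blind forecast that the transition state would be central holds: the saddle point is central.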